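`C/[CH:9]=[S+:4]/[O-:5].N#CC[C:7]1=[CH:1]CCCC1`

We have two bonds to make, C9-C7 and O5-C1, and the drawing adds two changes in the same step: C9-S4 drops to a single bond, and C7-C1 drops to a single bond. Let us write the whole step on the board, left to right: `C/[CH:9]=[S+:4]/[O-:5].N#CC[C:7]1=[CH:1]CCCC1>>C[C@@H:9]1[S:4][O:5][C@H:1]2CCCC[C@@:7]12CC#N`.

Take the left side atom by atom. One partner, `C/[CH:9]=[S+:4]/[O-:5]`, is a chain of three atoms, C9, S4 and O5. C9 carries a methyl group and one hydrogen and is double bonded to S4; S4 bears the formal positive charge, and O5 bears the formal negative charge. The other partner, `N#CC[C:7]1=[CH:1]CCCC1`, holds its double bond in a six-membered ring. That double bond joins C7 and C1. C7 bears a methylene group that carries the cyano group, and C1 bears one hydrogen. The two ends of the chain, C9 and O5, are the atoms that take up the alkene carbons: C9 goes to C7, and O5 goes to C1. On the right, S4 stands between C9 and O5 in a saturated ring that runs C9, S4, O5, C1, C7 and shares the C7-C1 edge with the carbocycle, and C7 is now a quaternary centre.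

As drawn, from left to right, this step is a 1,3-dipolar cycloaddition of a sulfine (a thiocarbonyl oxide) to an alkene. The group on the reacting carbon of the ring sits under the dipole's middle atom, and the ring that holds the reacting double bond points away from that atom.

Now we walk the path, and we need our conventions on the board. For the energies, barriers are counted from the complex of the two partners; unless something else is named they are given in electronic energy, in the gas phase, at B3LYP-D3(BJ)/def2-SVP. For the bonds, by bond order is meant the Wiberg bond order in the IAO basis, by charge the IAO charge.

We keep our eyes on C9-C7 and O5-C1 as the path runs. At 26% of the stretch of the path in which the bonds change the electronic energy at B3LYP-D3(BJ)/def2-SVP in the gas phase is 14.5 kcal/mol above the complex of the two partners, with C9-C7 at 2.49 Å (bond order 0.14), O5-C1 at 2.38 Å (0.13).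

Where along the way does the transition state lie? The transition state comes at 47% of the stretch of the path in which the bonds change.

How high does the path stand at that saddle point? The calculation gives an 18.4 kcal/mol barrier in electronic energy above the complex of the two partners at B3LYP-D3(BJ)/def2-SVP in the gas phase. Beside it stands a 26.5 kcal/mol barrier in electronic energy above the complex of the two partners at ωB97M-V/def2-TZVP//B3LYP-D3(BJ)/def2-SVP in the gas phase.

How far have the bond changes come at this saddle point? Judged by how far the bond changes have come at the transition state, 36% on average (under 40% early, over 60% late), the transition state is early; the per cent of the stretch says where it lies on the way, which is another measure. The path runs in one stage.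

We go on beyond the saddle point and return to C9-C7 and O5-C1. At 98% of the stretch of the path in which the bonds change the electronic energy at B3LYP-D3(BJ)/def2-SVP in the gas phase is 18.3 kcal/mol below the complex of the two partners, with C9-C7 at 1.64 Å (bond order 0.93), O5-C1 at 1.60 Å (0.87). The point at 98% of that stretch is not the path's end: its energy stands 16.3 kcal/mol above the minimum at the product end of the path. For the whole step, the calculation finds a reaction energy in electronic energy between the minima at the two ends of the path at B3LYP-D3(BJ)/def2-SVP in the gas phase that comes to -34.6 kcal/mol. The def2-SVP basis is too small for the bonds of oxidised sulfur. With the geometries unchanged, a better level, ωB97M-V/def2-TZVP, gives this step a reaction energy of -30.1 kcal/mol.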